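Let us start with what is drawn. The reactant `O=[C:4]1[CH2:5]C[C@@H:1]1O` is a ring of four carbons. C4 is the carbonyl carbon. On one side of it sits C1, which carries the hydroxyl group; on the other side sits C5, a methylene carbon that bears H5. One further methylene joins C5 and C1 and closes the ring. The product `O=C=CCCO` is an open chain, a ketene at one end and a hydroxyl group at the other. With labels the whole change is `O=[C:4]1[CH2:5]C[C@@H:1]1O>>O=[C:4]=[CH:5]C[CH2:1]O`.

What has to happen, then? C1-C4 breaks, and that opens the ring. C5-H5 breaks. C1-H5 forms, so C1 ends as a saturated carbon with the hydroxyl group still on it. C5-C4 rises to a double bond, which next to the carbonyl group makes the ketene. The reacting atoms C1, C4, C5 and H5 form a ring of four atoms at the transition state.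

Before we look at any number, we have a forecast made from the structures alone. The forecaster reasoned that the ring bond would be the weakest link. It thought that the hydroxyl group would steady whatever character builds up on C1, and that the carbonyl group would steady the other end. The forecaster pictured the ring bond stretching first, and it reasoned that the hydrogen would start to move only afterwards. That should give a path in two stages through one saddle point, ring cleavage and then hydrogen transfer. The forecaster argued that the old bond to H5 would have to lengthen before the new contact to C1 could count for anything, so the old bond was expected to change before the new one. The saddle point was expected to be late, with the chain open and the hydrogen in flight. On the barrier, the forecaster thought that a hydrogen shift across four centres together with a carbon-carbon scission should be costly, and that opening the small ring would pay back some of the cost.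

Now we walk along the path. Two conventions for the whiteboard: charges are IAO charges and bond orders are Wiberg bond orders in the IAO basis, and energies are given in electronic energy at B3LYP-D3(BJ)/def2-SVP in the gas phase, unless something else is named, and a barrier is counted from the minimum at the reactant end of the path.

We begin at the reactant end and look at where H5 sits and at the ring bond: at 2% of the stretch of the path in which the bonds change the electronic energy at B3LYP-D3(BJ)/def2-SVP in the gas phase is 16.2 kcal/mol above the minimum at the reactant end of the path, with C1-H5 at 2.57 Å (bond order 0.00), C5-H5 at 1.11 Å (0.89), C1-C4 at 1.71 Å (0.83).

Where does the top of the climb lie? The transition state lies at 35% of the stretch of the path in which the bonds change. On its character, the blind forecast that the transition state would be late does not hold: judged by how far the bond changes have come, the transition state is central.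

How high is it? The calculation finds a 77.5 kcal/mol barrier in electronic energy above the minimum at the reactant end of the path at B3LYP-D3(BJ)/def2-SVP in the gas phase. On the same geometry the second functional gives an 81.5 kcal/mol barrier in electronic energy above the minimum at the reactant end of the path at ωB97M-V/def2-TZVP//B3LYP-D3(BJ)/def2-SVP in the gas phase. Against that first value, the blind forecast of 54.0 kcal/mol for the barrier in electronic energy above the minimum at the reactant end of the path at B3LYP-D3(BJ)/def2-SVP in the gas phase was 23.5 kcal/mol too low.

Next, the sequence of the two bonds to hydrogen. C5-H5 reaches half of its change at 27% of the stretch of the path in which the bonds change, and C1-H5 reaches half of its change at 66% of that stretch. The blind forecast that C5-H5 would change before C1-H5 along the path holds: along the path C5-H5 changes before C1-H5. For the ring bond and the new bond to hydrogen, along the path C1-C4 changes before C1-H5.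

Does the path divide? The blind forecast that the path would run in two stages does not hold: along the path the bonds change in one stage.

Last, we go to the product end and look again at H5, now beside C1, and at the gap between C1 and C4: at 98% of the stretch of the path in which the bonds change the electronic energy at B3LYP-D3(BJ)/def2-SVP in the gas phase is 27.6 kcal/mol above the minimum at the reactant end of the path, with C1-H5 at 1.10 Å (bond order 0.83), C5-H5 at 2.18 Å (0.01), C1-C4 at 2.32 Å (0.05).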